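What could the forecaster see? It saw the drawn structures, the bonds that change, the level and the medium, and every number of the calculation stayed hidden from it. The drawn structures come as two molecules: partner A is `O=[C:6]=[CH:8]Br`, which bears C6 and C8, and partner B is `[O:4]=[CH:2]c1cccs1`, which bears C2 and O4. Their product is a four-membered ring that bears a bromine atom and a thienyl group. In this step C6-O4 forms and C8-C2 forms, with the bromine on C8 and the thienyl group on C2.

How should the two new bonds share the work? The forecaster reasoned that the step would be a thermal cycloaddition of a ketene with an aldehyde. It reasoned that O4 would be the nucleophilic end and that C6 would be the electrophilic end. It expected C6-O4 to lead and C8-C2 to lag. The forecaster thought that the bromine would make C6 more electrophilic. It expected the thienyl group to spread the positive character developing on C2 into its ring. At the saddle point C6-O4 should be the shorter of the two, and C8-C2 should still be out of bonding range.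

What should the step cost? The forecaster thought that the bromine should lower the barrier relative to a parent ketene. It expected the step to keep an entropic cost along with an electronic cost for twisting the ketene out of linearity.

What should the transition state look like? The forecaster concluded that it would be central. It reasoned that one bond should have gone a good way and that the other should have only started.

How high is the climb? Energies are given in free energy (harmonic, 1 M) at ωB97M-V/def2-TZVP//B3LYP-D3(BJ)/def2-SVP in the gas phase, unless something else is named, and a barrier is counted from the complex of the two partners. The calculation arrives at a barrier of 29.1 kcal/mol in free energy (harmonic, 1 M) above the complex of the two partners at ωB97M-V/def2-TZVP//B3LYP-D3(BJ)/def2-SVP in the gas phase. The blind forecast of 25.0 kcal/mol for the barrier in free energy (harmonic, 1 M) above the complex of the two partners at ωB97M-V/def2-TZVP//B3LYP-D3(BJ)/def2-SVP in the gas phase lies 4.1 kcal/mol under the calculated value. For the step from end to end, the computed profile has a reaction energy in free energy (harmonic, 1 M) between the minima at the two ends of the path at ωB97M-V/def2-TZVP//B3LYP-D3(BJ)/def2-SVP in the gas phase that comes to -19.7 kcal/mol.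

Where do the two new bonds stand at the saddle point? The optimised structure has C8-C2 at 2.54 Å at the transition state. The forecast of 2.30 Å for C8-C2 is 0.24 Å shorter than the calculated value. For the carbon-oxygen bond it has C6-O4 at 1.62 Å. The forecast of 1.80 Å for C6-O4 is 0.18 Å longer than the calculated value. The finished bonds stand at C8-C2 at 1.56 Å at the product end of the path and C6-O4 at 1.37 Å.

What do the frontier orbitals of the two partners offer? Partner A has the HOMO of partner A at -6.5 eV at B3LYP-D3(BJ)/def2-SVP and the LUMO of partner A at -2.3 eV at B3LYP-D3(BJ)/def2-SVP. Partner B has the HOMO of partner B at -7.1 eV at B3LYP-D3(BJ)/def2-SVP and the LUMO of partner B at -2.1 eV at B3LYP-D3(BJ)/def2-SVP. Across the pair there is a gap of 4.5 eV from the HOMO of partner A to the LUMO of partner B at B3LYP-D3(BJ)/def2-SVP, and in the other direction there is a gap of 4.7 eV from the HOMO of partner B to the LUMO of partner A at B3LYP-D3(BJ)/def2-SVP.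

Which way does charge move between them? Charges are IAO charges and bond orders are Wiberg bond orders in the IAO basis, at B3LYP-D3(BJ)/def2-SVP. Partner B has given up 0.12 e of charge at the transition state, and partner A has taken up 0.12 e of charge at the transition state.

How far has each bond come? The two new bonds show a C6-O4 bond order of 0.59 at the transition state and a C8-C2 bond order of 0.19. The other two bonds in play stand at a C8-C6 bond order of 1.37 and a C2-O4 bond order of 1.27. C6-O4 has covered 56% of the way to its product bond order, and C8-C2 has covered 20% of the way to its product bond order. The two forming bonds have made 38% of their change in bond order on average. Motion across the saddle point comes with a single imaginary frequency of 222i cm-1. C6-O4 makes up 76% of the stretching of the two forming bonds in the imaginary mode, and C8-C2 makes up 24% of the stretching of the two forming bonds in the imaginary mode. The calculation assigns a synchronicity of 0.52 at the transition state. Along the path the bonds change in one stage, and along the path C6-O4 changes before C8-C2. The blind forecast that the transition state would be central does not hold: the saddle point is early.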